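The groups at the reacting atoms can be read straight off the drawing: `[CH2:8]=[N+:7]=[N-:2].CC(=O)N[C:3](C)=[CH2:5]>>CC(=O)N[C@:3]1(C)[N:2]=[N:7][CH2:8][CH2:5]1`. The step drawn here, read from left to right, is a 1,3-dipolar cycloaddition of a diazo compound to an alkene.

Diazomethane, `[CH2:8]=[N+:7]=[N-:2]`, carries two hydrogens on C8 and no other substituent. C8 is double-bonded to N7, which holds the formal positive charge, and N7 is double-bonded to the end nitrogen N2, which holds the formal negative charge. The alkene partner, `CC(=O)N[C:3](C)=[CH2:5]`, is an enamide. Its double bond runs between C3 and C5, and its two ends differ. C5 is a methylene end with two hydrogens. C3 has no hydrogen: it carries a methyl group and an amide nitrogen. That nitrogen holds one hydrogen and an acetyl group, so the carbonyl carbon stands one atom away from C3. The amide group is drawn the same on both sides of the arrow.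

Two bonds form. C8-C5 is a new bond, joining the diazo carbon to the methylene end of the alkene. N2-C3 is a new bond, joining the end nitrogen to the alkene carbon that carries the methyl and amide groups. C5-C3 drops to a single bond, and C8-N7 drops to a single bond. N7 and N2 are drawn with a double bond on both sides of the arrow, and their formal charges are gone in the product.

The product, `CC(=O)N[C@:3]1(C)[N:2]=[N:7][CH2:8][CH2:5]1`, has a new five-membered ring made of C3, N2, N7, C8 and C5, with the nitrogen-nitrogen double bond inside it. C3 now bears four different neighbours, the methyl group, the amide nitrogen, N2 and C5, and is drawn as a single stereocentre.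

Both barriers are electronic energies in the gas phase, counted from the separated molecules, on geometries from B3LYP-D3(BJ)/def2-SVP. 12.4 kcal/mol at B3LYP-D3(BJ)/def2-SVP, 15.8 kcal/mol at ωB97M-V/def2-TZVP: this step's barrier moves by +3.4 kcal/mol between the two. The class's own record, 633 steps computed alike: a median move of +4.0 kcal/mol, eight of ten from +3.2 kcal/mol to +5.8 kcal/mol: this step lies inside that span. The barrier at B3LYP-D3(BJ)/def2-SVP with the class's median added came within 1.8 kcal/mol of the barrier at ωB97M-V/def2-TZVP in eight of ten or more of these steps: allow for as much on a next step of the class. For this step the sum is 16.4 kcal/mol and the barrier at ωB97M-V/def2-TZVP 15.8 kcal/mol: 0.6 kcal/mol apart, within the allowance.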